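Let us put the two molecules on the board and look at what they can do. We have the nitrile oxide `FC(F)(F)[C:1]#[N+:7][O-:4]` and the alkene `CC[C:6](C)=[CH2:3]`, and both paths start from this same pair. Along the nitrile oxide we read a chain of three atoms: C1 carries the trifluoromethyl group and is bonded to N7, and N7 is bonded to O4. The ends of that chain are C1 and O4. In the alkene, C6 carries a methyl group and an ethyl group, C3 is a methylene end, and the double bond C6-C3 joins them. Each end of the chain has to find one end of the alkene, and there are two ways to pair them off; that pairing is the whole fork.

On the substituted carbon at carbon path, C1-C6 forms and O4-C3 forms: `FC(F)(F)[C:1]#[N+:7][O-:4].CC[C:6](C)=[CH2:3]>>CC[C@@:6]1(C)[C:1](C(F)(F)F)=[N:7][O:4][CH2:3]1`. On the substituted carbon at oxygen path, C1-C3 forms and O4-C6 forms: `FC(F)(F)[C:1]#[N+:7][O-:4].CC[C:6](C)=[CH2:3]>>CC[C@@:6]1(C)[O:4][N:7]=[C:1](C(F)(F)F)[CH2:3]1`. The names tell us where C6, the substituted carbon, ends up: bonded to C1 in `CC[C@:6]1(C)[CH2:3][O:4][N:7]=[C:1]1C(F)(F)F`, bonded to O4 in `CC[C@:6]1(C)[CH2:3][C:1](C(F)(F)F)=[N:7][O:4]1`. The rest the two paths share. Two bonds form in each, C6-C3 drops to a single bond, C1-N7 drops to a double bond, and the reacting atoms form a ring of five atoms at the transition state.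

What is open? We have three questions on the board. How far has each new bond come when the system reaches its transition state? How high does each transition state stand above the two molecules we began with? And when we look at the atoms that are joining, what charge does each carry, path by path?

For the bonds and the charges we need our terms straight: the charges are IAO charges and the bond orders are of Wiberg's kind, in the IAO basis, at B3LYP-D3(BJ)/def2-SVP. We take the substituted carbon at carbon path and follow its two new bonds. C1-C6 has covered 29% of the way to its product bond order at the transition state of the substituted carbon at carbon path, and O4-C3 has covered 24% of the way to its product bond order. We do the same for the substituted carbon at oxygen path, where the partners of C1 and O4 have swapped. C1-C3 has covered 27% of the way to its product bond order at the transition state of the substituted carbon at oxygen path, and O4-C6 has covered 16% of the way to its product bond order. Where do these structures lie along their paths? The transition state is early in both paths.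

Now the heights. Both paths leave from the same two molecules on the board, and we want each transition state measured against them. Energies are given in electronic energy at ωB97M-V/def2-TZVP//B3LYP-D3(BJ)/def2-SVP in the gas phase, unless something else is named, and a barrier is counted from the separated molecules. With that convention in place, we write the two barriers next to each other. In the calculation, going from the substituted carbon at carbon path to the substituted carbon at oxygen path lowers the barrier in electronic energy above the separated molecules at ωB97M-V/def2-TZVP//B3LYP-D3(BJ)/def2-SVP in the gas phase by 4.5 kcal/mol, from 14.7 kcal/mol to 10.2 kcal/mol. The substituted carbon at oxygen path is favoured over the substituted carbon at carbon path, of the paths computed. The same two transition states also carry a second pair of barriers: the barrier in electronic energy above the separated molecules at B3LYP-D3(BJ)/def2-SVP in the gas phase on the substituted carbon at oxygen path, 5.2 kcal/mol, is lower than that on the substituted carbon at carbon path, 9.2 kcal/mol. What about the far side of each barrier, where the ring is closed and the two products stand? The reaction energy in electronic energy between the separate, relaxed molecules of the two sides at ωB97M-V/def2-TZVP//B3LYP-D3(BJ)/def2-SVP in the gas phase on the substituted carbon at oxygen path, -60.6 kcal/mol, is lower than that on the substituted carbon at carbon path, -55.2 kcal/mol.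

Back to the transition states, and to the atoms at the ends of the new bonds. We start with the three carbons in play, C1 and the two alkene carbons, and keep the paths apart. Along one path the optimised structure has C1 with a charge of -0.07 e at the transition state of the substituted carbon at carbon path, C6 with a charge of 0.03 e and C3 with a charge of -0.26 e. Along the other we read C1 with a charge of -0.05 e at the transition state of the substituted carbon at oxygen path, C3 with a charge of -0.32 e and C6 with a charge of 0.08 e. Note that C3 and C6 have traded partners between these two lists. That leaves O4, the oxygen end of the chain, which bonds to C3 on one path and to C6 on the other. The charge on O4 at the transition state of the substituted carbon at oxygen path, -0.32 e, is more negative than that at the transition state of the substituted carbon at carbon path, -0.27 e. Does the barrier go along with the charge on O4 at the transition state?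

In this pair the lower barrier in electronic energy above the separated molecules at ωB97M-V/def2-TZVP//B3LYP-D3(BJ)/def2-SVP in the gas phase goes with the more negative charge on O4 at the transition state.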